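`FC(F)(F)c1ccc([N+:2](=[CH2:4])[CH-:10]/[CH:9]=[CH:8]\[CH3:3])cc1>>FC(F)(F)c1ccc([N:2]([CH3:4])/[CH:10]=[CH:9]\[CH:8]=[CH2:3])cc1`

`c1cncc([N+:2](=[CH2:4])[CH-:10]/[CH:9]=[CH:8]\[CH3:3])c1>>c1cncc([N:2]([CH3:4])/[CH:10]=[CH:9]\[CH:8]=[CH2:3])c1`

The pair shown is made of two reactions of a single class: each time, from left to right as drawn, a [1,6] shift of hydrogen from a methyl group, cis to the dipole on the far carbon of the vinyl group, to the methylene end of a vinyl azomethine ylide, giving an N-methyl-1-aminodiene.

Single change between the two: the group on N2, a 4-(trifluoromethyl)phenyl ring in the 4-(trifluoromethyl)phenyl member and a 3-pyridyl ring in the 3-pyridyl member. Left-hand side, both members: a vinyl azomethine ylide. N2 carries the formal plus charge and a double bond to the methylene carbon C4. C10, also on N2, carries the formal minus charge. From C10 the chain runs to C9, which is double-bonded to C8, and C8 holds the methyl carbon C3, with H3 among its hydrogens. Right-hand side, both members: a neutral aminodiene, with the formal charges on N2 and C10 gone. C4 is now a methyl group on N2 and holds the former H3, and the chain ends in the methylene carbon C3. Bond changes, the same in both: H3-C4 forms and H3-C3 breaks. C3-C8 rises to a double bond, and so does C9-C10. C8-C9 drops to a single bond, and so does N2-C4. Position of the changed group, on both sides: directly on N2, an atom whose bonds change. In the 4-(trifluoromethyl)phenyl member the trifluoromethyl group stands on the ring carbon opposite the one bonded to N2. In the 3-pyridyl member the ring nitrogen is separated from the carbon bonded to N2 by one ring carbon.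

The structures of reactants and products were optimised once, in the gas phase, and both media use them; neither the kind of energy nor the level changes: each number is an electronic reaction energy at B3LYP-D3(BJ)/def2-SVP; for both members the reaction energy is taken between the reactant and the product, each at its lowest located minimum, right-hand side less left-hand side; lower means further towards the negative; at 1.0 kcal/mol or less apart, two reaction energies are too close to call.

For the reaction energy in the gas phase the calculation returns -28.3 kcal/mol for the 4-(trifluoromethyl)phenyl member and -26.1 kcal/mol for the 3-pyridyl member: the 4-(trifluoromethyl)phenyl member is lower in reaction energy by 2.2 kcal/mol.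

Taken in a conductor-like polarizable continuum model of toluene, the reaction energy is -28.5 kcal/mol in the 4-(trifluoromethyl)phenyl member's case and -26.4 kcal/mol in the 3-pyridyl member's; the 4-(trifluoromethyl)phenyl member's reaction energy is the lower of the two, by 2.1 kcal/mol.

The difference, the 3-pyridyl member's reaction energy less the 4-(trifluoromethyl)phenyl member's, is itself a reaction energy: that of a formal exchange, the 3-pyridyl member's reaction run forwards and the 4-(trifluoromethyl)phenyl member's run backwards.

Putting the conductor-like model of toluene in place of the gas phase shifts the 4-(trifluoromethyl)phenyl member's reaction energy by -0.2 kcal/mol and the 3-pyridyl member's by -0.3 kcal/mol; the difference was +2.2 kcal/mol and becomes +2.1 kcal/mol: a change of 0.1 kcal/mol.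

In this class, where 58 pairs of 63 reactions are counted, by size, reaction energies shift by 0.4 kcal/mol in the median and differences change by 0.7 kcal/mol; eight in ten differences change by no more than 1.0 kcal/mol; ranking is possible in the gas phase for 51 pairs: in the conductor-like model of toluene the ranking comes out the same in 51, opposite in none, too close to call in none; the pairs counted for the class include this pair.

Given a further pair from this class, the difference in the gas phase is kept as the estimate in the conductor-like model of toluene, with 1.0 kcal/mol either way covering eight cases out of ten; the ranking is kept in 51 of 51 ranked pairs; in this class one reaction energy alone shifts no more than a difference changes: 0.4 kcal/mol against 0.7 kcal/mol in the median; the accuracy of the continuum model is not what these counts test.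

The rule, applied to this pair, misses by 0.1 kcal/mol, within the 1.0 kcal/mol allowed; and the 4-(trifluoromethyl)phenyl member keeps the lower reaction energy from the gas phase to the conductor-like model of toluene.

How often such an estimate holds was counted on some computed cases of the class; for further cases it may hold less often.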